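`O=c1o[cH:2][cH:3][cH:9][c:8]1C(F)(F)F.c1coc([C:4]#[CH:6])n1>>O=C1O[C@@H:2]2[CH:3]=[CH:9][C@@:8]1(C(F)(F)F)[C:4](c1ncco1)=[CH:6]2`

`O=c1o[cH:2][cH:3][cH:9][c:8]1C(F)(F)F.CC(C)(C)[C:4]#[CH:6]>>CC(C)(C)[C:4]1=[CH:6][C@H:2]2OC(=O)[C@:8]1(C(F)(F)F)[CH:9]=[CH:3]2`

Read from left to right, both reactions drawn here are of one class: each is a Diels-Alder reaction of a 2-pyrone with an alkyne.

The oxazol-2-yl member and the tert-butyl member differ at a single place: the group on C4 of the alkyne. In the oxazol-2-yl member that group is an oxazole, a five-membered ring of three carbons, one nitrogen and one oxygen. Its point of attachment is the ring carbon between nitrogen and oxygen. In the tert-butyl member the group is a quaternary carbon bearing three methyl groups. All else is shared. The other reactant in both is the same pyrone, a six-membered lactone ring. Its ring oxygen is bonded to C2 and to the carbonyl carbon; C2, C3, C9 and C8 make up the diene, and C8, next to the carbonyl carbon, bears a trifluoromethyl group. The alkyne is terminal, with a hydrogen on C6. In both members two bonds form, C8-C4 and C2-C6, and no bond breaks. The triple bond C4-C6 becomes a double bond, C8-C9 and C3-C2 each drop to a single bond, and C9-C3 rises to a double bond. The varied group thus stands directly on an atom that gains a bond. Each product is a bicyclic lactone with C2 and C8 as bridgeheads, linked by three bridges: the ring oxygen with the carbonyl carbon, C3 with C9, and C6 with C4.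

One set of geometries, from B3LYP-D3(BJ)/def2-SVP, serves both levels; the numbers compared are electronic energies in the gas phase; both members' barriers are counted from the separated molecules; which barrier is the lower is said only for gaps over 1.0 kcal/mol.

At B3LYP/def2-SVP the barrier is 25.6 kcal/mol for the oxazol-2-yl member and 29.1 kcal/mol for the tert-butyl member; the oxazol-2-yl member's is the lower by 3.5 kcal/mol.

At B3LYP-D3(BJ)/def2-SVP, the oxazol-2-yl member has a barrier of 16.3 kcal/mol and the tert-butyl member one of 18.9 kcal/mol; the oxazol-2-yl member's is the lower by 2.6 kcal/mol.

Between B3LYP/def2-SVP and B3LYP-D3(BJ)/def2-SVP the two barriers move by -9.3 kcal/mol (the oxazol-2-yl member) and -10.2 kcal/mol (the tert-butyl member); with its sign, as the tert-butyl member's barrier less the oxazol-2-yl member's, the gap reads +3.5 kcal/mol and then +2.6 kcal/mol: a move of 0.9 kcal/mol.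

Among 533 counted pairs that 315 reactions of the class form, a gap moves by 0.9 kcal/mol in the median where a barrier moves by 9.3 kcal/mol (sizes alone), and by 2.0 kcal/mol or less in eight pairs of ten; 329 of the pairs have a gap that is called at B3LYP/def2-SVP: at B3LYP-D3(BJ)/def2-SVP the order is kept in 238 of these, turned round in 6 and too close to call in 85; this pair is one of those counted.

As for a further pair of this class, take the gap at B3LYP/def2-SVP as the estimate of the gap at B3LYP-D3(BJ)/def2-SVP, usually to within 2.0 kcal/mol; the barriers themselves move at least twice as far: 9.3 kcal/mol in the median against 0.9 kcal/mol; what is counted is what the change of level does to a pair's gap, not the error of either level.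

For this pair the gap's move is 0.9 kcal/mol: within the 2.0 kcal/mol that covers eight cases of ten; the oxazol-2-yl member has the lower barrier at B3LYP/def2-SVP and at B3LYP-D3(BJ)/def2-SVP alike: the order holds.

How often such an estimate holds was counted on some computed cases of the class; for further cases it may hold less often.

With the geometries unchanged, a better level, ωB97M-V/def2-TZVP, gives barriers of 24.4 kcal/mol for the oxazol-2-yl member and 26.0 kcal/mol for the tert-butyl member.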